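Before any energy, what sits on the reacting atoms? The drawing shows `CS(=O)(=O)[N:4]=[N+:8]=[N-:1].CC(=O)O[CH:5]=[CH2:2]>>CC(=O)O[C@@H:5]1[N:4](S(C)(=O)=O)[N:8]=[N:1][CH2:2]1`. N4 carries a sulfonyl group with a methyl on it, N8 bears the formal plus charge and N1 the formal minus charge. C5 carries the ester oxygen of an acetoxy group, and C2 is a bare methylene end. Two bonds must form: N4-C5 and N1-C2. C5-C2 drops to a single bond, and N4-N8 drops to a single bond. The product ring holds five atoms: C5, N4, N8, N1 and C2.

The step drawn here, read from left to right, is a 1,3-dipolar cycloaddition of an azide to an alkene.

From these groups alone one would expect two well-matched partners. The forecaster reasoned that the sulfonyl group made the azide an electrophilic dipole. It reasoned that the acetoxy oxygen would donate into the alkene. The forecaster concluded that this push-pull matching should bring the barrier below that of an unsubstituted azide adding to a plain alkene. A clearly negative reaction energy was expected, because two pi bonds would be traded for two sigma bonds. The forecaster assumed that the dipole would lose its internal charge separation. The forecaster judged that the sulfonyl group on the ring nitrogen would change that energy only slightly.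

What must be fixed before a barrier means anything? What is counted, and from where: unless something else is named, barriers are counted from the separated molecules and given in electronic energy, in the gas phase, at ωB97M-V/def2-TZVP//B3LYP-D3(BJ)/def2-SVP.

How high is the saddle point, then? The calculation places it at a barrier of 19.7 kcal/mol above the separated molecules, in electronic energy at ωB97M-V/def2-TZVP//B3LYP-D3(BJ)/def2-SVP in the gas phase. The blind forecast of 17.0 kcal/mol for the barrier in electronic energy above the separated molecules at ωB97M-V/def2-TZVP//B3LYP-D3(BJ)/def2-SVP in the gas phase lies 2.7 kcal/mol under the calculated value.

What if the count starts from the complex of the two partners? The saddle point then carries a barrier of 24.1 kcal/mol above the complex of the two partners, in electronic energy at ωB97M-V/def2-TZVP//B3LYP-D3(BJ)/def2-SVP in the gas phase.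

How far apart do the two zeros lie on the level that built the geometries? Counted from the complex of the two partners the barrier in electronic energy at B3LYP-D3(BJ)/def2-SVP in the gas phase is 8.7 kcal/mol higher than counted from the separated molecules. The depth of the complex is no sharp number here: in a double-zeta basis close partners borrow each other's basis functions, and that lowers both the complex and the transition state by a few kcal/mol against the separated molecules.

And what does a change of method do to the same structures? Keeping the structures of the saddle point and of the minima on both sides as B3LYP-D3(BJ)/def2-SVP gave them, the barrier in electronic energy above the separated molecules in the gas phase is 11.2 kcal/mol at B3LYP-D3(BJ)/def2-SVP, 10.2 kcal/mol at B3LYP-D3(BJ)/6-31G(d), 21.6 kcal/mol at M06-2X/def2-TZVP, 17.9 kcal/mol at ωB97X-D/6-311+G(d,p) and 19.7 kcal/mol at ωB97M-V/def2-TZVP. Each step away from the starting level can be asked about separately. Going from B3LYP-D3(BJ)/def2-SVP to M06-2X/def2-TZVP//B3LYP-D3(BJ)/def2-SVP, in electronic energy in the gas phase, raises the barrier, counted from the separated molecules, by 10.4 kcal/mol. Next, going from B3LYP-D3(BJ)/def2-SVP to ωB97X-D/6-311+G(d,p)//B3LYP-D3(BJ)/def2-SVP, in electronic energy in the gas phase, raises the barrier, counted from the separated molecules, by 6.7 kcal/mol.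

Where does the step lead? The product is `CC(=O)O[C@H]1CN=NN1S(C)(=O)=O`. The path has a reaction energy that comes to -25.0 kcal/mol between the minima at the two ends of the path, in electronic energy at ωB97M-V/def2-TZVP//B3LYP-D3(BJ)/def2-SVP in the gas phase. It also has a reaction energy that comes to -19.9 kcal/mol between the minima at the two ends of the path, in electronic energy at B3LYP-D3(BJ)/def2-SVP in the gas phase. The step shows a reaction energy that comes to -32.0 kcal/mol between the separate, relaxed molecules of the two sides, in electronic energy at ωB97M-V/def2-TZVP//B3LYP-D3(BJ)/def2-SVP in the gas phase. The blind forecast of -30.0 kcal/mol for the reaction energy in electronic energy between the separate, relaxed molecules of the two sides at ωB97M-V/def2-TZVP//B3LYP-D3(BJ)/def2-SVP in the gas phase lies 2.0 kcal/mol over the calculated value and counts as a hit.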